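`O=C([C@H]1C[C@H:2]2[CH:5]=[N:7][C@@H:4]1[N:9]=[N:3]2)C(F)(F)F`

C2 is bonded to N3, C5 and a ring methylene. C4 is bonded to N9, N7 and the ring carbon that bears the trifluoromethyl ketone group, so that group stands one atom away from a reacting centre. N3 and N9 share a double bond that bridges C2 and C4, and C5 and N7 share a second double bond in another bridge. The step as drawn is `O=C([C@H]1C[C@H:2]2[CH:5]=[N:7][C@@H:4]1[N:9]=[N:3]2)C(F)(F)F>>O=C([C@H]1C[CH:2]=[CH:5][N:7]=[CH:4]1)C(F)(F)F.[N:3]#[N:9]`. As drawn, from left to right, this step is a retro-Diels-Alder loss of dinitrogen from the bicyclic adduct of an azine and an alkene. Read from the two sides, C2-N3 and N9-C4 break, and N3-N9 leaves as the triple bond of dinitrogen. In the remaining ring, C2-C5 rises to a double bond, C4-N7 rises to a double bond and N7-C5 drops to a single bond.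

From these structures one would expect a strongly exothermic step. The forecaster reasoned that a bicyclic cage would give way to a nearly planar ring and the very stable triple bond of dinitrogen. It reasoned that conjugation between C2-C5 and C4-N7 would add further stabilization. The forecaster judged that the ketone group would have a small effect on the barrier or the reaction energy. The forecaster argued that both carbon-nitrogen bonds would stretch in a synchronous manner. It expected the growing triple bond and the new conjugation to stabilize the transition state, but it thought that two bonds would have to lengthen considerably before that stabilization was felt.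

Unless the sentence names something else, read every energy as electronic energy at ωB97M-V/def2-TZVP on geometries from B3LYP-D3(BJ)/def2-SVP in the gas phase and every barrier as measured from the reactant at its lowest located minimum. For the loss of dinitrogen, the calculation gives a barrier of 11.4 kcal/mol above the reactant at its lowest located minimum, in electronic energy at ωB97M-V/def2-TZVP//B3LYP-D3(BJ)/def2-SVP in the gas phase. The blind forecast of 27.0 kcal/mol for the barrier in electronic energy above the reactant at its lowest located minimum at ωB97M-V/def2-TZVP//B3LYP-D3(BJ)/def2-SVP in the gas phase lies 15.6 kcal/mol over the calculated value. This electronic barrier is the starting point for the other kinds of energy. Zero-point energy is the next term, and with it comes a barrier of 9.5 kcal/mol above the reactant at its lowest located minimum, in electronic energy with zero-point energy at ωB97M-V/def2-TZVP//B3LYP-D3(BJ)/def2-SVP in the gas phase. The enthalpy of activation is the enthalpy of the transition state minus the enthalpy of the reactant. This quantity appears as a barrier of 9.7 kcal/mol above the reactant at its lowest located minimum, in enthalpy at ωB97M-V/def2-TZVP//B3LYP-D3(BJ)/def2-SVP in the gas phase. The next step along the series is a barrier of 9.5 kcal/mol above the reactant at its lowest located minimum, in free energy (harmonic, 1 atm) at ωB97M-V/def2-TZVP//B3LYP-D3(BJ)/def2-SVP in the gas phase. A change of standard state gives a barrier of 9.5 kcal/mol above the reactant at its lowest located minimum, in free energy (harmonic, 1 M) at ωB97M-V/def2-TZVP//B3LYP-D3(BJ)/def2-SVP in the gas phase. The treatment of the low modes gives a barrier of 9.4 kcal/mol above the reactant at its lowest located minimum, in free energy (low modes after Grimme, 1 atm) at ωB97M-V/def2-TZVP//B3LYP-D3(BJ)/def2-SVP in the gas phase. The same treatment with the other standard state gives a barrier of 9.4 kcal/mol above the reactant at its lowest located minimum, in free energy (low modes after Grimme, 1 M) at ωB97M-V/def2-TZVP//B3LYP-D3(BJ)/def2-SVP in the gas phase.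

The step leads to the ring `O=C([C@@H]1C=NC=CC1)C(F)(F)F` and to `N#N`. The path has a reaction energy that comes to -34.0 kcal/mol between the minima at the two ends of the path, in electronic energy at ωB97M-V/def2-TZVP//B3LYP-D3(BJ)/def2-SVP in the gas phase. The geometry method has a reaction energy that comes to -31.9 kcal/mol between the minima at the two ends of the path, in electronic energy at B3LYP-D3(BJ)/def2-SVP in the gas phase. The separated molecules have a reaction energy that comes to -32.8 kcal/mol between the separate, relaxed molecules of the two sides, in electronic energy at ωB97M-V/def2-TZVP//B3LYP-D3(BJ)/def2-SVP in the gas phase. The blind forecast of -42.0 kcal/mol for the reaction energy in electronic energy between the separate, relaxed molecules of the two sides at ωB97M-V/def2-TZVP//B3LYP-D3(BJ)/def2-SVP in the gas phase lies 9.2 kcal/mol under the calculated value.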